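Look at what hangs on the reacting atoms in `CO[c:8]1[cH:7][cH:5]o[cH:9]1.FC(F)[CH:6]=[O:3]>>CO[C:8]1=[CH:7][C@H:5]2O[C@@H:9]1[C@@H:6](C(F)F)[O:3]2`. The furan `CO[c:8]1[cH:7][cH:5]o[cH:9]1` has its methoxy group on C8, and C8 sits between C7 and C9. C5 and C9 are the two carbons beside the ring oxygen, and the aldehyde `[O:3]=[CH:6]C(F)F` bridges them through its carbonyl, C6 and O3. Two bonds form, C9-C6 and C5-O3. C8-C7 rises to a double bond, while C9-C8 and C7-C5 each drop to a single bond, as does C6-O3.

The one change sits on C6. The difluoromethyl member has that group there, and the oxazol-2-yl member has the ring of `[O:3]=[CH:6]c1ncco1`. C6 is itself a reacting atom, the carbon end of the new C9-C6 bond. Furan and methoxy group are the same in both members.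

From the structures alone, the forecaster reasoned that the difluoromethyl group would pull density through the bonds straight from C6 and make that carbon strongly electrophilic. It thought the oxazol-2-yl group would withdraw through conjugation, but the forecaster reasoned that this conjugation would be partly spent on stabilizing the aldehyde before reaction. The forecaster expected the carbonyl to pay back some of that stabilization as the new bonds form. It judged that two fluorines would activate a carbonyl more effectively, and it concluded that the difluoromethyl member would have the lower barrier. The forecaster guessed a size for the gap as well.

For the energies, unless the sentence names something else, read every energy as electronic energy at ωB97M-V/def2-TZVP on geometries from B3LYP-D3(BJ)/def2-SVP in the gas phase and every barrier as measured from the separated molecules. The blind forecast that the difluoromethyl member would have the lower barrier holds: the barrier in electronic energy above the separated molecules at ωB97M-V/def2-TZVP//B3LYP-D3(BJ)/def2-SVP in the gas phase for the oxazol-2-yl member, 15.3 kcal/mol, is higher than that for the difluoromethyl member, 11.3 kcal/mol. On the size of the gap, the blind forecast of 2.0 kcal/mol for the gap by which the difluoromethyl member would lie below the other, both barriers taken in electronic energy above the separated molecules at ωB97M-V/def2-TZVP//B3LYP-D3(BJ)/def2-SVP in the gas phase, came out 2.0 kcal/mol too small, which counts as a hit. With the group on C6 swapped, the barrier in electronic energy above the separated molecules at ωB97M-V/def2-TZVP//B3LYP-D3(BJ)/def2-SVP in the gas phase of the oxazol-2-yl member lies 4.0 kcal/mol above that of the difluoromethyl member. For comparison, the barrier in electronic energy above the separated molecules at B3LYP-D3(BJ)/def2-SVP in the gas phase for the oxazol-2-yl member, 14.9 kcal/mol, is higher than that for the difluoromethyl member, 8.0 kcal/mol.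

Now to the transition states themselves, where the reacting atoms of each member form a ring of six atoms in the endo shape. For what follows, the charges are IAO charges and the bond orders are of Wiberg's kind, in the IAO basis, at B3LYP-D3(BJ)/def2-SVP. The new bond at the changed carbon is C9-C6, and the other is C5-O3. How far has each come? At the transition state of the difluoromethyl member, C9-C6 is further along than C5-O3, and at the transition state of the oxazol-2-yl member, C5-O3 is less advanced than C9-C6. How evenly do the two new bonds change? The synchronicity at the transition state of the oxazol-2-yl member, 0.79, is larger than that at the transition state of the difluoromethyl member, 0.67. Along the path, the transition state is central in both members. Elsewhere at the transition state, the two members are about the same in the mean share of their change in bond order that the two forming bonds have made, the charge on C9, the charge on C5 and the charge on C6, all at the transition state.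

Where does the step end? The reaction energy in electronic energy between the separate, relaxed molecules of the two sides at ωB97M-V/def2-TZVP//B3LYP-D3(BJ)/def2-SVP in the gas phase for the oxazol-2-yl member, -5.7 kcal/mol, is higher than that for the difluoromethyl member, -9.5 kcal/mol.

That leaves the carbonyl oxygen, bonded to C6 and next door to the changed group. The charge on O3 at the transition state of the oxazol-2-yl member, -0.49 e, is more positive than that at the transition state of the difluoromethyl member, -0.53 e. Does the charge on O3 go along with the barrier here?

In this pair the lower barrier in electronic energy above the separated molecules at ωB97M-V/def2-TZVP//B3LYP-D3(BJ)/def2-SVP in the gas phase goes with the more negative charge on O3 at the transition state.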